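Start with what is drawn, and look at `Fc1ccccc1[C:3]([CH:6]=[C:5]=[O:7])=[O:2]`. C3 carries a phenyl ring with a fluorine on the ring carbon next to the point of attachment, and C3 also holds the acyl oxygen O2 by a double bond. The other neighbour of C3 is C6, a carbon with one hydrogen. C6 is doubly bonded to C5, and C5 is doubly bonded in turn to O7. Now add propyne, `C[C:10]#[CH:8]`. What sits on its two triple-bonded carbons? C10 bears the methyl group, and C8 bears a hydrogen.

The chain O2, C3, C6, C5 has two ends, O2 and C5, and propyne offers two carbons, C8 and C10, so you can pair them in two ways. One way is the path called substituted carbon at acyl oxygen: `Fc1ccccc1[C:3]([CH:6]=[C:5]=[O:7])=[O:2].C[C:10]#[CH:8]>>C[c:10]1[o:2][c:3](-c2ccccc2F)[cH:6][c:5](=[O:7])[cH:8]1`. On this path O2-C10 forms and C5-C8 forms. The other way is the path called substituted carbon at ketene carbon: `Fc1ccccc1[C:3]([CH:6]=[C:5]=[O:7])=[O:2].C[C:10]#[CH:8]>>C[c:10]1[c:5](=[O:7])[cH:6][c:3](-c2ccccc2F)[o:2][cH:8]1`. On that path O2-C8 forms and C5-C10 forms. Each product, `C[c:10]1[cH:8][c:5](=[O:7])[cH:6][c:3](-c2ccccc2F)[o:2]1` or `C[c:10]1[cH:8][o:2][c:3](-c2ccccc2F)[cH:6][c:5]1=[O:7]`, has a six-membered ring. You can tell them apart by the methyl-bearing ring carbon: in the one it is bonded to O2, in the other to C5. In both paths C3-C6 gains double-bond character, while O2-C3 and C5-C6 drop to single bonds and the C8-C10 triple bond drops to a double bond. The fluorinated ring stays on C3 in both, and all that differs is which propyne carbon meets which end of the chain.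

Which pairing should suit these two molecules, going by the drawings alone? The forecaster reasoned that C5 would be the electrophilic end and that O2 would close the ring late. It reasoned that the methyl group would push electron density toward C8 and make C8 the better donor. The forecaster expected C10 to stabilize the positive charge that should build up before O2 arrives. The forecaster argued that pairing C5 with C10 would leave that charge on C8, where nothing would stabilize it. The forecaster expected the fluorophenyl group to affect both paths about equally. The forecaster expected that the substituted carbon at acyl oxygen path would have the lower barrier. The forecaster guessed a figure for the gap as well.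

The level is ωB97M-V/def2-TZVP//B3LYP-D3(BJ)/def2-SVP in the gas phase and the energies are given in electronic energy, unless something else is named; a barrier is counted from the separated molecules. As for the two barriers, the blind forecast that the substituted carbon at acyl oxygen path would have the lower barrier holds: the barrier in electronic energy above the separated molecules at ωB97M-V/def2-TZVP//B3LYP-D3(BJ)/def2-SVP in the gas phase on the substituted carbon at acyl oxygen path, 20.6 kcal/mol, is lower than that on the substituted carbon at ketene carbon path, 25.3 kcal/mol. The blind forecast of 4.0 kcal/mol for the gap by which the substituted carbon at acyl oxygen path would lie below the other, both barriers taken in electronic energy above the separated molecules at ωB97M-V/def2-TZVP//B3LYP-D3(BJ)/def2-SVP in the gas phase, came out 0.7 kcal/mol too small, which counts as a hit.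

What do the two saddle points look like? You need one convention for that: by bond order is meant the Wiberg bond order in the IAO basis, at B3LYP-D3(BJ)/def2-SVP. Take the pairing of C5 with C8 to begin with, where the optimised structure has lengths of 2.33 Å for O2-C10 and 1.98 Å for C5-C8 at the transition state of the substituted carbon at acyl oxygen path. Read as bond orders, O2-C10 has covered 11% of the way to its product bond order, and C5-C8 has covered 37% of the way to its product bond order. C5-C8 is further along than O2-C10 at the transition state of the substituted carbon at acyl oxygen path.

Now turn to the pairing of C5 with C10, where the saddle point has lengths of 2.16 Å for O2-C8 and 2.09 Å for C5-C10 at the transition state of the substituted carbon at ketene carbon path. O2-C8 has covered 18% of the way to its product bond order, and C5-C10 has covered 32% of the way to its product bond order. Where do these saddle points stand along their paths? The transition state is early in both paths.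

Now put the two paths side by side. In the calculation, the substituted carbon at acyl oxygen path is favoured over the substituted carbon at ketene carbon path, of the paths computed. For the size of the gap, the barrier in electronic energy above the separated molecules at ωB97M-V/def2-TZVP//B3LYP-D3(BJ)/def2-SVP in the gas phase of the substituted carbon at acyl oxygen path lies 4.7 kcal/mol below that of the substituted carbon at ketene carbon path.

What about the two products? The reaction energy in electronic energy between the separate, relaxed molecules of the two sides at ωB97M-V/def2-TZVP//B3LYP-D3(BJ)/def2-SVP in the gas phase on the substituted carbon at acyl oxygen path, -56.6 kcal/mol, is lower than that on the substituted carbon at ketene carbon path, -54.8 kcal/mol.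

And the barriers at the level used for the geometries? The barrier in electronic energy above the separated molecules at B3LYP-D3(BJ)/def2-SVP in the gas phase on the substituted carbon at ketene carbon path, 17.2 kcal/mol, is higher than that on the substituted carbon at acyl oxygen path, 13.1 kcal/mol.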